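The bonds to be made and broken can be read straight off the labelled reaction `CO[C:8](=[CH2:3])[O:7][CH2:4]/[CH:9]=[CH:6]/c1ccoc1>>CO[C:8]([CH2:3][C@H:6](c1ccoc1)[CH:9]=[CH2:4])=[O:7]`.

The step drawn here, read from left to right, is a Claisen-type [3,3]-sigmatropic rearrangement of an allyl vinyl or allyl aryl ether, sulfide or amine.

C3-C6 is the bond to make and O7-C4 is the bond to break. The reactant `[CH2:3]=[C:8](OC)[O:7][CH2:4]/[CH:9]=[CH:6]/c1ccoc1` is a ketene acetal. C8 carries a methoxy group and the oxygen O7, and it is double-bonded to the methylene end C3, which bears two hydrogens and nothing else. O7 links C8 to C4, a methylene carbon, and C4 is bonded to C9. C9 and C6 make up the second carbon-carbon double bond of the molecule, drawn trans, with C4 on C9 and a furan ring on C6. Each of these two alkene carbons bears one hydrogen. The furan ring is joined to C6 through a ring carbon that is not bonded to the ring oxygen. The six reacting atoms run as an open chain, C3, C8, O7, C4, C9, C6, and the two ends of that chain are the atoms that meet. C8-O7 rises to a double bond and C3-C8 drops to a single bond. C4-C9 rises to a double bond and C9-C6 drops to a single bond. The furan ring and the methoxy group carry no changing bond.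

The product `[CH2:4]=[CH:9][C@H:6]([CH2:3][C:8](=[O:7])OC)c1ccoc1` is a methyl ester. In it, C8 is a carbonyl carbon, C3 is a methylene carbon between C8 and C6, and C6 is a stereocentre bearing a hydrogen, the furan ring, C3 and a vinyl group made of C9 and C4.

The geometries come from B3LYP-D3(BJ)/def2-SVP; the barriers, electronic energies in the gas phase, count from the reactant at its lowest located minimum.

At B3LYP-D3(BJ)/def2-SVP this step's barrier is 20.3 kcal/mol, at B3LYP-D3(BJ)/def2-TZVP 18.5 kcal/mol: a move by -1.8 kcal/mol.

Eight of ten of the 2,091 steps of its class computed alike show a move between -2.2 kcal/mol and -0.1 kcal/mol, with a median of -1.3 kcal/mol: this step lies inside that span.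

What to allow for on a next step of this class computed alike: 1.2 kcal/mol around the barrier at B3LYP-D3(BJ)/def2-SVP with the class's median added, as in eight of ten or more of these steps.

For this step the sum is 19.0 kcal/mol and the barrier at B3LYP-D3(BJ)/def2-TZVP 18.5 kcal/mol: 0.5 kcal/mol apart, within the allowance.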